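What can be read off the drawings before any energy is known? In `Fc1ccc([N:1]=[N+:7]=[N-:5])cc1` the nitrogen N1 carries the fluorophenyl ring, N7 is the middle nitrogen with the formal positive charge, and N5 is the free end with the formal negative charge. In `NC(=O)[CH:8]=[CH2:9]` the carbon C8 bears the amide group, and C9 is an unsubstituted methylene end. The product `NC(=O)[C@H:8]1[N:1](c2ccc(F)cc2)[N:7]=[N:5][CH2:9]1` shows what has to happen. N1-C8 forms and N5-C9 forms, and C8-C9 and N1-N7 each drop to a single bond. The reacting atoms make a ring of five atoms at the saddle point, and the path treated here is the one with the amide carbonyl group s-trans to the reacting C8-C9 double bond.

How high should the climb be? The forecaster reasoned that the amide group makes the alkene poor in electrons. It reasoned that the main orbital interaction would run from the filled azide orbital, which it mistakenly took to be weighted toward N5 (the larger weight is on the substituted nitrogen, N1), into the empty alkene orbital, weighted toward C9. On that mistaken premise, the pairing of N5 with C9 was expected to be the electronically better orientation, which should keep the barrier from being high. The forecaster thought that an azide without a catalyst would still have to pay noticeably. For the reaction energy, the forecaster argued that pi bonds would be exchanged for two sigma bonds. It thought that a weak nitrogen-nitrogen single bond and the lost link between alkene and amide should limit the energy released.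

A number needs its convention: energies are given in electronic energy at ωB97M-V/def2-TZVP//B3LYP-D3(BJ)/def2-SVP in the gas phase, unless something else is named, and a barrier is counted from the separated molecules. With that fixed, the saddle point stands for a 17.8 kcal/mol barrier in electronic energy above the separated molecules at ωB97M-V/def2-TZVP//B3LYP-D3(BJ)/def2-SVP in the gas phase. On the height of the climb: the blind forecast of 18.5 kcal/mol for the barrier in electronic energy above the separated molecules at ωB97M-V/def2-TZVP//B3LYP-D3(BJ)/def2-SVP in the gas phase lies 0.7 kcal/mol over the calculated value and counts as a hit. The blind forecast of -26.0 kcal/mol for the reaction energy in electronic energy between the separate, relaxed molecules of the two sides at ωB97M-V/def2-TZVP//B3LYP-D3(BJ)/def2-SVP in the gas phase lies 5.1 kcal/mol over the calculated value.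

Which other figures belong to this same saddle point? Start with the vibrations at rest: going from electronic energy to electronic energy with zero-point energy at B3LYP-D3(BJ)/def2-SVP in the gas phase raises the barrier, counted from the separated molecules, by 1.3 kcal/mol. Thermal terms come next, and going from electronic energy to enthalpy at B3LYP-D3(BJ)/def2-SVP in the gas phase moves the barrier, counted from the separated molecules, by 0.7 kcal/mol, which counts as about the same. What does the step to free energy do? Here going from electronic energy to free energy (harmonic, 1 atm) at B3LYP-D3(BJ)/def2-SVP in the gas phase raises the barrier, counted from the separated molecules, by 14.1 kcal/mol, and the result is a 31.9 kcal/mol barrier in free energy (harmonic, 1 atm) above the separated molecules at ωB97M-V/def2-TZVP//B3LYP-D3(BJ)/def2-SVP in the gas phase.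

How are the soft vibrations handled? In the treatment after Grimme, the entropy of each vibration lies between that of a harmonic oscillator and that of a free rotor, the softer ones closer to the rotor, while zero-point energy and enthalpy stay harmonic. Treated this way, the same structure yields a 32.9 kcal/mol barrier in free energy (low modes after Grimme, 1 atm) above the separated molecules at ωB97M-V/def2-TZVP//B3LYP-D3(BJ)/def2-SVP in the gas phase. What remains to be asked is the standard state. The Grimme variant then comes out as a 31.0 kcal/mol barrier in free energy (low modes after Grimme, 1 M) above the separated molecules at ωB97M-V/def2-TZVP//B3LYP-D3(BJ)/def2-SVP in the gas phase, and the harmonic variant as a 30.0 kcal/mol barrier in free energy (harmonic, 1 M) above the separated molecules at ωB97M-V/def2-TZVP//B3LYP-D3(BJ)/def2-SVP in the gas phase.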